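What does it cost this aryl radical to reach its own allyl group? Let us put the step on the board as drawn: `O=C(c1cc(N2CCc3ccccc32)c(OC[CH:7]=[CH2:6])[c:3]c1O)N1Cc2ccccc2C1>>O=C(c1cc(N2CCc3ccccc32)c2[c:3](c1O)[CH2:6][CH:7]CO2)N1Cc2ccccc2C1`. This is a six-membered ring closure by an aryl radical onto an allyl group.

Now let us go through the drawing slowly. C3 is the radical centre, and it has two neighbours in its ring: one carbon carries the ether oxygen of the allyl group, the other carries a hydroxyl group. That oxygen is joined through a methylene group to C7, the inner alkene carbon, and C6 is the terminal alkene carbon. One new bond has to form, C6-C3, and no bond breaks. C6-C7 turns into a single bond, and in the product the radical centre sits on C7. We count the atoms of the new ring in the product: six, with the ether oxygen among them.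

Two questions stand open. How far apart are C6 and C3 at the saddle point, and how long is C6-C7 there? The calculation shows C6-C3 of length 2.31 Å at the saddle, beside C6-C7 of length 1.34 Å in the transition state. To place that second length, we write up a C6-C7 distance of 1.32 Å at the reactant end of the path and a C6-C7 distance of 1.48 Å in the path's last minimum. The new bond itself comes to a C6-C3 distance of 1.51 Å at the product end.

Now for the energies. For these, barriers start from the starting minimum, in gas-phase electronic energy. The source of both energies and geometries is a neural network potential, OrbMol v2. What, then, is the price of the closure? We find a barrier of 7.5 kcal/mol. And what is the balance of the whole step? On the board goes a -41.8 kcal/mol reaction energy, between the two end minima. The path started from a single initial conformer. The potential imitates ωB97M-V/def2-TZVPD.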